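Look at the two molecules before anything else. In `C[C:8](C)=[C:4]=O` the carbon C8 carries two methyl groups and is joined by a double bond to C4, and C4 in turn is joined by a double bond to oxygen. In `C1C[CH:7]=[CH:1]1` the alkene carbons C1 and C7 sit in a four-membered ring, each with one hydrogen and each next to a ring methylene group. What has to happen to reach `C[C:8]1(C)[C:4](=O)[C@H:1]2CC[C@@H:7]12`? The C8-C7 bond forms and the C4-C1 bond forms. C8-C4 drops to a single bond, and C1-C7 drops to a single bond. The product therefore holds two four-membered rings that share an edge, with the carbonyl group still on C4 and both methyl groups still on C8.

Now you need an energy, and an energy means a convention. Here it is: barriers are counted from the separated molecules; unless something else is named they are given in electronic energy, in the gas phase, at B3LYP-D3(BJ)/def2-SVP. The saddle point and the minima on both sides were optimised at B3LYP-D3(BJ)/def2-SVP, and every other level is a single point on those structures.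

How high is the climb, and what does the product side give back? For this step the calculation finds a 26.0 kcal/mol barrier in electronic energy above the separated molecules at B3LYP-D3(BJ)/def2-SVP in the gas phase. Beside it stands a reaction energy in electronic energy between the separate, relaxed molecules of the two sides at B3LYP-D3(BJ)/def2-SVP in the gas phase that comes to -33.2 kcal/mol.

What does the next level say? You now read a 31.9 kcal/mol barrier in electronic energy above the separated molecules at B3LYP/6-31G(d)//B3LYP-D3(BJ)/def2-SVP in the gas phase. As for the shift, going from B3LYP-D3(BJ)/def2-SVP to B3LYP/6-31G(d)//B3LYP-D3(BJ)/def2-SVP, in electronic energy in the gas phase, raises the barrier, counted from the separated molecules, by 5.9 kcal/mol. The same level has a reaction energy in electronic energy between the separate, relaxed molecules of the two sides at B3LYP/6-31G(d)//B3LYP-D3(BJ)/def2-SVP in the gas phase that comes to -26.3 kcal/mol.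

And the third level? There you meet a 31.0 kcal/mol barrier in electronic energy above the separated molecules at ωB97X-D/def2-TZVP//B3LYP-D3(BJ)/def2-SVP in the gas phase. With it comes a reaction energy in electronic energy between the separate, relaxed molecules of the two sides at ωB97X-D/def2-TZVP//B3LYP-D3(BJ)/def2-SVP in the gas phase that comes to -33.8 kcal/mol. Against the geometry's own level, going from B3LYP-D3(BJ)/def2-SVP to ωB97X-D/def2-TZVP//B3LYP-D3(BJ)/def2-SVP, in electronic energy in the gas phase, raises the barrier, counted from the separated molecules, by 5.0 kcal/mol.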